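Question: for the shift of the acetyl group in `C=[C:5]=[C:1](O)[CH2:4][C:6](C)=O` that gives `C=[C:5]([C:6](C)=O)[C:1](O)=[CH2:4]`, what does a forecast made from the structures alone say about the transition state and the barrier, and what does the calculation give?

The forecaster reasoned that one carbon-carbon single bond would be traded for another over a span of three carbons. It reasoned that C6 should therefore bridge C4 and C5 in a ring of four atoms. The forecaster argued that the carbonyl group of the migrating acetyl could take up electron density from the carbon that it leaves. It thought, mistakenly, that the hydroxyl group on C1 would share the negative charge gathering on the three-carbon fragment: such a charge sits on the end carbons of an allyl unit, and the hydroxyl is a π donor on the middle carbon. The forecaster judged that the central carbon of the allene should accept a new bond readily. Against this, the forecaster argued that a small ring would give poor orbital overlap, and it expected this to keep the barrier up. It also expected the barrier to lie below that of an alkyl shift of the same kind that lacks a carbonyl group. The forecaster reasoned that bond making and bond breaking would be coupled and that the two partner carbons would be alike. It expected the two lengths at the transition state to be close to each other, with the forming bond the longer one. The forecaster concluded that the transition state should be central.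

What the drawn structures show is this. In the reactant C6 is bonded to the methylene carbon C4, and C5 is the middle carbon of the allene. In the product C6 is bonded to C5. So C6-C4 breaks and C6-C5 forms. C1-C5 drops to a single bond, and C1-C4 rises to a double bond. The reacting atoms C1, C4, C5 and C6 make up a ring of four atoms at the transition state.

Geometry comes next. For the two bonds to C6, the calculation gives 1.86 Å for C6-C4 and 1.81 Å for C6-C5 at the transition state. A word on terms: by bond order is meant the Wiberg bond order in the IAO basis, by charge the IAO charge, at B3LYP-D3(BJ)/def2-SVP on the data set's geometries. The migrating carbon shows a C6-C4 bond order of 0.60 at the transition state and a C6-C5 bond order of 0.57. The carbon frame beneath it shows a C1-C5 bond order of 1.40 and a C1-C4 bond order of 1.17. On how far each bond to C6 has changed: C6-C4 has made 38% of its change in bond order, and C6-C5 has made 59% of its change in bond order. On both at once: the two forming and breaking bonds have made 48% of their change in bond order on average. The charges that the calculation gives are a charge of 0.35 e on C6, a charge of -0.09 e on C5 and a charge of -0.39 e on C4.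

Now the energies, with their convention: unless something else is named, an energy here is an electronic energy at B3LYP-D3/TZVP in the gas phase, and a barrier is counted from the reactant as the data set optimised it on its own. Bond orders and charges are ours, at B3LYP-D3(BJ)/def2-SVP on the geometries of the RGD1 data set; the energies are that set's own, at B3LYP-D3/TZVP; the set assigned the saddle point to this reaction with a trained classifier, and it reports no path followed from it at a DFT level. The data set lists this step in the opposite direction: the side told here as the reactant is the one that it lists as the product, and the barrier told here is counted from the data set's own energies of the saddle point and of that side. For the acetyl shift the calculation gives a barrier of 56.4 kcal/mol in electronic energy at B3LYP-D3/TZVP in the gas phase (above the reactant as the data set optimised it on its own). Between the two sides it gives a reaction energy in electronic energy at B3LYP-D3/TZVP in the gas phase (between the molecules of the two sides, each as the data set optimised it on its own) that comes to -13.6 kcal/mol. The back reaction has a reverse barrier of 70.0 kcal/mol in electronic energy at B3LYP-D3/TZVP in the gas phase (above the product as the data set optimised it on its own).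

The verdicts come item by item. On the height of the barrier: the blind forecast of 38.0 kcal/mol for the barrier in electronic energy at B3LYP-D3/TZVP in the gas phase (above the reactant as the data set optimised it on its own) was 18.4 kcal/mol too low. On the breaking bond: the blind forecast of 2.12 Å for C6-C4 at the transition state was 0.26 Å too long. On the forming bond: the forecast of 2.20 Å for C6-C5 was 0.39 Å too long. On the position of the transition state: the blind forecast that the transition state would be central holds: this is a central transition state.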